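Bonds to make and break in `C[C@H:2]([C:1](C(F)(F)F)=[O:4])[Si:5](C)(C)C>>C/[CH:2]=[C:1](\C(F)(F)F)[O:4][Si:5](C)(C)C`: Si5-O4 has to form and Si5-C2 has to break. As drawn, from left to right, this step is a 1,3-shift of a silyl group from carbon to oxygen.

The reactant is a ketone with a silyl group on the carbon next to the carbonyl. C1 is the carbonyl carbon: it holds O4 by a double bond, carries a trifluoromethyl group and is joined to C2 by a single bond. C2 is a stereocentre as drawn, with four different things on it: C1, a methyl group, one hydrogen and Si5. Si5 carries three methyl groups, and all three stay on it through the step. O4 is the one oxygen in the molecule, and its sole neighbour in the reactant is C1. Si5 and O4 have no bond between them here; C2 and C1 separate them along the chain.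

Two further bonds change besides the pair at silicon. C2-C1 rises to a double bond, and C1-O4 drops to a single bond. The hydrogen on C2 stays where it is, and the trifluoromethyl group stays on C1. One molecule goes in and one comes out, with the same atoms.

The product is a silyl enol ether. C1 now bears O4, the trifluoromethyl group and the double bond to C2, while O4 bears the trimethylsilyl group. C2 bears the methyl group and the hydrogen and is no longer a stereocentre. As drawn, the methyl group and the trifluoromethyl group stand on the same side of the double bond.

The geometries come from B3LYP-D3(BJ)/def2-SVP; the barriers, electronic energies in the gas phase, count from the reactant at its lowest located minimum. This step's barrier reads 32.4 kcal/mol at M06-2X/def2-TZVP and 31.6 kcal/mol at ωB97M-V/def2-TZVP, a move by -0.8 kcal/mol. For that change the class's median is -0.6 kcal/mol over 83 steps computed alike; eight of ten lie between -0.9 kcal/mol and -0.4 kcal/mol; this step lies inside that span. Add the class's median to a barrier at M06-2X/def2-TZVP: in eight of ten or more of these steps the sum lay within 0.3 kcal/mol of the barrier at ωB97M-V/def2-TZVP; on a next step of the class allow for as much. This step's own sum, 31.8 kcal/mol, misses its barrier at ωB97M-V/def2-TZVP by 0.2 kcal/mol: within the allowance; taken as it is, the barrier at M06-2X/def2-TZVP misses that at ωB97M-V/def2-TZVP by 0.8 kcal/mol; this step is itself among the 83 steps counted.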